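`CC(C)(C)[C:7]#[N+:1][N-:5]C.Br[C:4]#[CH:8]`

A tert-butyl group on C7 and a methyl group on N5 sit at the two ends of the three-atom chain in `CC(C)(C)[C:7]#[N+:1][N-:5]C.Br[C:4]#[CH:8]>>CC(C)(C)[c:7]1[n:1][n:5](C)[cH:8][c:4]1Br`, and a bromine on C4 and a hydrogen on C8 sit at the two ends of the alkyne. The step drawn here, read from left to right, is a 1,3-dipolar cycloaddition of a nitrile imine to an alkyne.

What is each molecule as drawn? The nitrile imine `C[N-:5][N+:1]#[C:7]C(C)(C)C` is the chain C7, N1, N5: C7 is triply bonded to N1, N1 carries a formal positive charge, and N5, singly bonded to N1, carries a formal negative charge. The alkyne `[CH:8]#[C:4]Br` is a two-carbon unit with a triple bond between C4 and C8; C8 is its terminal carbon, with the hydrogen, and C4 holds the bromine. Neither molecule has a ring.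

Which atoms join? Two bonds form, C7-C4 and N5-C8. The carbon end of the chain, with its tert-butyl group, meets the bromine-bearing carbon of the alkyne; the nitrogen end, with its methyl group, meets the hydrogen-bearing carbon. N1, the middle atom of the chain, takes no new partner.

Which bonds of the reactants are touched? C7-N1 and C4-C8 are both drawn triple on the left side of the arrow, and on the right side both stand as ring bonds. No bond breaks as drawn, and no atom leaves.

What is new in the product `C[n:5]1[cH:8][c:4](Br)[c:7](C(C)(C)C)[n:1]1`? A five-membered ring of C7, N1, N5, C8 and C4. The tert-butyl group and the bromine now stand on neighbouring ring atoms, C7 and C4, and the formal charges of the chain are gone.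

Geometries from B3LYP-D3(BJ)/def2-SVP; on them electronic energies in the gas phase, barriers from the separated molecules.

The barrier of this step: 10.0 kcal/mol at B3LYP/def2-SVP; 2.5 kcal/mol at B3LYP-D3(BJ)/def2-SVP; the move, -7.5 kcal/mol. The class's own record, 103 steps computed alike: a median move of -5.8 kcal/mol, eight of ten from -7.5 kcal/mol to -4.8 kcal/mol: this step lies at the lower edge of that span. The barrier at B3LYP/def2-SVP with the class's median added came within 1.7 kcal/mol of the barrier at B3LYP-D3(BJ)/def2-SVP in eight of ten or more of these steps: allow for as much on a next step of the class. Tried on this step: 4.2 kcal/mol expected, 2.5 kcal/mol found at B3LYP-D3(BJ)/def2-SVP: off by 1.7 kcal/mol, inside the allowance.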